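Let us put the step on the board: `Brc1ccc([CH2:5][OH:4])cc1.C1CC1[N:3]=[CH2:7]>>Brc1ccc([CH:5]=[O:4])cc1.C1CC1[NH:3][CH3:7]`. On seeing these structures, the forecaster thought of one single event in which both hydrogens migrate. It reasoned that H4 would travel from O4 to N3 as a proton, while H5 would travel from C5 to C7 as a hydride. The forecaster argued that nothing catalyses the step, so the two hydrogens would have to move in one event. It judged the step to be close to thermoneutral, since the oxidation of the alcohol would cost roughly what the reduction of the imine would return. The forecaster reasoned that the barrier would come from both heavy-atom pairs having to approach closely and from two bonds being partly broken at once. With the two ends close in energy, the transition state should sit roughly midway. H5 should stand roughly equidistant between C5 and C7, and the forming side should be stretched somewhat more. The forecaster concluded that the saddle point would be central.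

We leave the forecast there and go back to the drawing. As drawn, from left to right, this step is an uncatalysed transfer of two hydrogens from an alcohol to an imine. Partner A is `[OH:4][CH2:5]c1ccc(Br)cc1`, which bears H4, O4, C5 and H5, and partner B is `[CH2:7]=[N:3]C1CC1`, which bears N3 and C7. In partner A, C5 carries O4, H5 and the ring with the bromine in the para position. In partner B, a cyclopropyl group stands on N3, and N3 is doubly bonded to C7. Two bonds break, H5-C5 and O4-H4, and two form, H5-C7 and H4-N3. In the drawing, C5-O4 rises to a double bond and C7-N3 drops to a single bond.

We start with the two bonds that have to break. The path begins with H5-C5 at 1.11 Å at the reactant end of the path and O4-H4 at 0.98 Å. The saddle point between the two ends carries a single imaginary frequency of 1285i cm-1. Where does H5 stand between its two carbons? On the forming side, the optimised structure has H5-C7 at 1.49 Å at the transition state. The forecast of 1.42 Å for H5-C7 is 0.07 Å shorter than the calculated value and counts as a hit. On the breaking side stands H5-C5 at 1.30 Å. The forecast of 1.36 Å for H5-C5 is 0.06 Å longer than the calculated value and counts as a hit. And what about H4, between O4 and N3? The same structure has O4-H4 at 1.31 Å and H4-N3 at 1.18 Å. The path ends with H5-C7 at 1.11 Å at the product end of the path and H4-N3 at 1.02 Å.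

Lengths tell us where the atoms stand, and we want a second gauge beside them. By bond order is meant the Wiberg bond order in the IAO basis, by charge the IAO charge, at B3LYP-D3(BJ)/def2-SVP. Around H5, the saddle point has an H5-C5 bond order of 0.56 at the transition state and an H5-C7 bond order of 0.36. Around H4, we find an O4-H4 bond order of 0.34 and an H4-N3 bond order of 0.55. The two bonds between heavy atoms stand at a C5-O4 bond order of 1.28 and a C7-N3 bond order of 1.43. Let us look at the carbon that gives up H5, taking its charge at both points: the calculation has -0.03 e on C5 at the reactant end of the path and 0.08 e on C5 at the transition state. The carbon that receives H5 has -0.10 e on C7 at the reactant end of the path and -0.14 e on C7 at the transition state.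

How far has each bond come? H5-C5 stands at 41% of its change in bond order, and H5-C7 stands at 38% of its change in bond order. O4-H4 stands at 57% of its change in bond order, and H4-N3 stands at 56% of its change in bond order. On average the four forming and breaking bonds stand at 48% of their change in bond order, with a synchronicity of 0.88 at the transition state. The blind forecast that the transition state would be central holds: the saddle point is central. Along the path the bonds change in one stage.

Now we come to the energies, and we fix the convention on the board before anything else. Unless the sentence names something else, read every energy as electronic energy at ωB97M-V/def2-TZVP on geometries from B3LYP-D3(BJ)/def2-SVP in the gas phase and every barrier as measured from the complex of the two partners. Over the whole step, the calculation gives a -5.6 kcal/mol reaction energy at ωB97M-V/def2-TZVP//B3LYP-D3(BJ)/def2-SVP in the gas phase, in electronic energy, between the minima at the two ends of the path. At this level and between these minima, the step runs further downhill than the forecaster's guess of close to thermoneutral. Next we look at the frontier orbitals of the two molecules as they arrive. Partner A has the HOMO of partner A at -6.6 eV at B3LYP-D3(BJ)/def2-SVP and the LUMO of partner A at -0.7 eV at B3LYP-D3(BJ)/def2-SVP. Partner B has the HOMO of partner B at -7.0 eV at B3LYP-D3(BJ)/def2-SVP and the LUMO of partner B at -0.3 eV at B3LYP-D3(BJ)/def2-SVP. The gap from the HOMO of partner A to the LUMO of partner B at B3LYP-D3(BJ)/def2-SVP, 6.3 eV, and the gap from the HOMO of partner B to the LUMO of partner A at B3LYP-D3(BJ)/def2-SVP, 6.3 eV, are about the same.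

What does it cost each partner to take up its shape at the saddle point? The electronic distortion energy of partner B at B3LYP-D3(BJ)/def2-SVP in the gas phase, 7.9 kcal/mol, is smaller than that of partner A, 55.3 kcal/mol. Set against these costs stands an electronic interaction energy of -46.1 kcal/mol between the two distorted partners at the transition state at B3LYP-D3(BJ)/def2-SVP in the gas phase.

That leaves the height counted from the complex of the two partners, which is the question we have been walking toward all along. Level after level on the same structures (the saddle point and the minima on both sides, from B3LYP-D3(BJ)/def2-SVP), the barrier in electronic energy above the complex of the two partners in the gas phase reads 31.0 kcal/mol at B3LYP-D3(BJ)/def2-SVP, 32.7 kcal/mol at B3LYP-D3(BJ)/6-31G(d), 36.7 kcal/mol at M06-2X/6-31G(d), 28.4 kcal/mol at PBE0-D3(BJ)/def2-SVP and 37.5 kcal/mol at ωB97M-V/def2-TZVP. The blind forecast of 33.0 kcal/mol for the barrier in electronic energy above the complex of the two partners at ωB97M-V/def2-TZVP//B3LYP-D3(BJ)/def2-SVP in the gas phase lies 4.5 kcal/mol under the calculated value.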